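In `[CH2-:9]/[O+:4]=[CH:3]\C` a positively charged oxygen, O4, joins two carbon atoms: C3, which carries a methyl group and one hydrogen, and C9, a methylene end drawn with a negative charge. In `[CH2:7]=[CH:2]Cl` the double bond runs between C2, which bears the chlorine atom, and C7, an unsubstituted methylene end. The whole step is `C/[CH:3]=[O+:4]\[CH2-:9].Cl[CH:2]=[CH2:7]>>C[C@@H:3]1[O:4][CH2:9][CH2:7][C@@H:2]1Cl`. The product `C[C@@H:3]1[O:4][CH2:9][CH2:7][C@@H:2]1Cl` is a saturated ring of five atoms, with the methyl group and the chlorine atom on neighbouring ring carbons. Two bonds form: C3-C2 is a new bond, and C9-C7 is a new bond. C2-C7 drops to a single bond, and C3-O4 drops to a single bond. The located transition state has the exo shape. How high is the barrier of this step, and does the answer depend on the point from which it is counted, on the level of theory, or on the medium? A convention comes before any value: unless something else is named, an energy here is an electronic energy at ωB97M-V/def2-TZVP on geometries from B3LYP-D3(BJ)/def2-SVP in the gas phase, and a barrier is counted from the separated molecules. Under that convention the saddle point has a barrier of -4.6 kcal/mol in electronic energy above the separated molecules at ωB97M-V/def2-TZVP//B3LYP-D3(BJ)/def2-SVP in the gas phase. From which other point can the count start? The calculation also finds a barrier of 0.4 kcal/mol in electronic energy above the complex of the two partners at ωB97M-V/def2-TZVP//B3LYP-D3(BJ)/def2-SVP in the gas phase. What do other levels give for the same geometries? Set side by side, on the geometries optimised at B3LYP-D3(BJ)/def2-SVP, the saddle point's and those of the minima on both sides, the barrier in electronic energy above the separated molecules in the gas phase comes to -6.8 kcal/mol at B3LYP-D3(BJ)/def2-SVP, -7.2 kcal/mol at PBE0-D3(BJ)/def2-SVP, -5.5 kcal/mol at PBE0-D3(BJ)/def2-TZVP, -3.6 kcal/mol at ωB97X-D/def2-TZVP and -4.6 kcal/mol at ωB97M-V/def2-TZVP. How does each change of level shift the value? With the first alternative functional, in electronic energy in the gas phase, the change from B3LYP-D3(BJ)/def2-SVP to PBE0-D3(BJ)/def2-SVP//B3LYP-D3(BJ)/def2-SVP moves the barrier, counted from the separated molecules, by 0.4 kcal/mol, which counts as about the same. With the triple-zeta basis, in electronic energy in the gas phase, the change from B3LYP-D3(BJ)/def2-SVP to PBE0-D3(BJ)/def2-TZVP//B3LYP-D3(BJ)/def2-SVP raises the barrier, counted from the separated molecules, by 1.3 kcal/mol. For the range-separated functional, in electronic energy in the gas phase, the change from B3LYP-D3(BJ)/def2-SVP to ωB97X-D/def2-TZVP//B3LYP-D3(BJ)/def2-SVP raises the barrier, counted from the separated molecules, by 3.3 kcal/mol. What does a continuum around the molecules do to the count? For acetonitrile, going from the gas phase to a conductor-like polarizable continuum model of acetonitrile at B3LYP-D3(BJ)/def2-SVP, in electronic energy, moves the barrier, counted from the separated molecules, by 0.8 kcal/mol, which counts as about the same, and going from the gas phase to the SMD (solvation model based on density) continuum model of acetonitrile at B3LYP-D3(BJ)/def2-SVP, in electronic energy, moves the barrier, counted from the separated molecules, by 0.5 kcal/mol, which counts as about the same. For toluene, going from the gas phase to a conductor-like polarizable continuum model of toluene at B3LYP-D3(BJ)/def2-SVP, in electronic energy, moves the barrier, counted from the separated molecules, by 0.5 kcal/mol, which counts as about the same, and going from the gas phase to the SMD (solvation model based on density) continuum model of toluene at B3LYP-D3(BJ)/def2-SVP, in electronic energy, moves the barrier, counted from the separated molecules, by 0.8 kcal/mol, which counts as about the same.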